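What comes to mind on seeing `c1(ccccc1)-c1nc(cs1)C(=O)N[C@H]1[CH:1]2CCN(CC2)C1.c12c(cccc1)C([N:7](C2=O)[O:9])=O>>[C:1]12CCN(C[C@H]2NC(c2nc(-c3ccccc3)sc2)=O)CC1.[OH:9][N:7]1C(=O)c2ccccc2C1=O`? The forecaster judged the phthalimide oxyl to be an electrophilic radical centred on oxygen. Read left to right, the step is a hydrogen atom transfer to the phthalimide N-oxyl radical. The forecaster was given the structures, the bonds that change, the method and the questions, but no number.

What has to be known to estimate a barrier? The forecaster asked what is paid and what is repaid. It reasoned that the H1-O9 bond would be fairly weak for a hydroxyl-type bond and that the bridgehead C1-H1 bond would be strong. The forecaster thought that the cage should keep C1 from flattening, so the radical should stay pyramidal and gain little relief. Could a neighbouring atom help? The forecaster argued that the ring nitrogen across the cage could not stabilise the radical directly. It judged that the amide nitrogen on the neighbouring carbon would withdraw electron density inductively and that polar assistance would be weak. The forecaster expected the step to be uphill and the barrier to stand somewhat above that of an ordinary secondary or tertiary alkane position.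

What should the transition state look like? The forecaster concluded that an uphill step should give a product-like transition state with H1 nearer O9 than C1. It expected C1-H1 to be clearly stretched and H1-O9 to be elongated but not far from a full hydroxyl bond.

The reasoning now needs numbers, and their origin has to be known. The neural network potential OrbMol v2 produced the energies and coordinates. The potential was trained to match ωB97M-V/def2-TZVPD. Every electronic energy carries a correction from a small network taught on related steps at the potential's target DFT level. The scale is gas-phase electronic energy, from the two partners' complex.

How high is the climb, then? The calculation returns an activation barrier of 23.0 kcal/mol. The blind guess of 20.5 kcal/mol for the barrier ended up 2.5 kcal/mol too low. What separates the two sides of the step in energy? Computed for this step is a 17.1 kcal/mol reaction energy between the two end minima, the products lying together as one complex. A single arrangement and conformer of the partners was followed, and a lower one is not ruled out.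

What happens at the atom that receives the hydrogen? O9 is bonded to N7, so that bond deserves a look across the three pictures. The optimised structures have N7-O9 at 1.25 Å at the start of the path, N7-O9 at 1.33 Å in the transition state and N7-O9 at 1.36 Å at the product end of the path.

What must be known about the bond that breaks? The reactant has C1-H1 measuring 1.09 Å at the reactant end, and the saddle point shows a C1-H1 distance of 1.34 Å at the transition state. The guess of 1.35 Å for C1-H1 came out 0.01 Å too long.

That leaves the bond that forms. The product holds H1-O9 at 0.99 Å at the end of the path, and the saddle point has H1-O9 at 1.20 Å in the transition state. The guess of 1.19 Å for H1-O9 ended up 0.01 Å too short. The electronic energies contain no zero-point energy, while a hydrogen moves in this step.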